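The forecaster could see the structures and the changing bonds, and it could see no computed number. The step as drawn is `C/[CH:4]=[CH:2]\[CH:3]=[CH2:6].N#Cc1cccc([CH:5]=[O:8])c1>>C[C@H:4]1[CH:2]=[CH:3][CH2:6][O:8][C@H:5]1c1cccc(C#N)c1`. The step drawn here, read from left to right, is a hetero-Diels-Alder reaction of a diene with a heterodienophile. Partner A is `[CH2:6]=[CH:3]/[CH:2]=[CH:4]\C`, which bears C2, C3, C4 and C6, and partner B is `N#Cc1cccc([CH:5]=[O:8])c1`, which bears C5 and O8.

What can anyone read off this drawing? C4 carries the methyl group, C6 is a methylene end, and C5 is the carbonyl carbon, attached to a benzene ring with a cyano group. Two bonds form, C4-C5 and C6-O8, and a six-membered ring closes. C2-C3 rises to a double bond, while C4-C2, C3-C6 and C5-O8 each drop to a single bond. What has to be known next lies beyond the drawing: the length of each new bond at the transition state, the place of that state on the path, and the height of the barrier.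

The forecaster reasoned that a carbon-carbon bond and a carbon-oxygen bond would form very differently. It argued that the carbonyl carbon was the electrophilic end and the methyl-bearing terminus the more nucleophilic one, though the latter claim is probably mistaken, as the methyl group should make the far terminus, C6, the diene's more nucleophilic end. The forecaster expected C4-C5 to be the advanced bond at the transition state. It thought the hard oxygen would bond to carbon only late in the approach, and it expected C6-O8 to stay long. The forecaster concluded that averaging the advanced bond against the lagging one would put the transition state midway along the path. For the barrier, the forecaster thought the cyano group would help only somewhat. It judged that a thermal step of this kind with no catalyst would be intrinsically slow, and it reasoned that bringing two molecules together would add a cost in entropy.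

Is there a genuine saddle point to examine? The optimised structure has a single imaginary frequency of 519i cm-1. How long is the carbon-carbon contact there? The finished ring has C4-C5 measuring 1.55 Å at the product end of the path, and the saddle point has C4-C5 measuring 2.14 Å at the transition state. The forecast of 2.05 Å for C4-C5 came out 0.09 Å too short, which counts as a hit. And the carbon-oxygen contact? In the finished ring the calculation has C6-O8 measuring 1.41 Å at the product end of the path, and at the saddle point it has C6-O8 measuring 1.95 Å at the transition state. The forecast of 2.45 Å for C6-O8 came out 0.50 Å too long.

A distance needs a second measure beside it. By bond order is meant the Wiberg bond order in the IAO basis, by charge the IAO charge, at B3LYP-D3(BJ)/def2-SVP. The saddle point carries a bond order of 0.42 for C4-C5 at the transition state and a bond order of 0.42 for C6-O8. What share of the change is that for each bond? C4-C5 stands at 44% of its change in bond order, and C6-O8 stands at 43% of its change in bond order. The two forming bonds have made 43% of their change in bond order on average. The blind forecast that the transition state would be central holds: the saddle point is central.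

Does anything interrupt the path? The path has a single stage. How do the two bonds stand relative to each other? At the transition state, C4-C5 and C6-O8 are about equally far along. The forecast that C4-C5 would be clearly ahead of C6-O8 does not hold. Which way does charge move between the molecules? Partner A has given up 0.23 e of charge at the transition state, and partner B has taken up 0.23 e of charge at the transition state.

That leaves the energy, and its terms have to be fixed before any value means anything. Unless something else is named, an energy here is a free energy (harmonic, 1 atm) at ωB97M-V/def2-TZVP on geometries from B3LYP-D3(BJ)/def2-SVP in the gas phase and a barrier is counted from the separated molecules. What does it cost to bend each molecule into shape? The electronic distortion energy of partner A at B3LYP-D3(BJ)/def2-SVP in the gas phase, 33.6 kcal/mol, is larger than that of partner B, 12.7 kcal/mol. How does the balance come out? The 33.6 kcal/mol of electronic energy to distort partner A, the 12.7 kcal/mol of electronic energy to distort partner B and the electronic interaction energy of -21.3 kcal/mol between them add up to the barrier of 25.0 kcal/mol in electronic energy above the separated molecules at B3LYP-D3(BJ)/def2-SVP in the gas phase. Across the whole step, the calculation gives a -6.7 kcal/mol reaction energy at ωB97M-V/def2-TZVP//B3LYP-D3(BJ)/def2-SVP in the gas phase, in free energy (harmonic, 1 atm), between the separate, relaxed molecules of the two sides. For the climb itself, the computed answer is a barrier of 46.2 kcal/mol at ωB97M-V/def2-TZVP//B3LYP-D3(BJ)/def2-SVP in the gas phase, in free energy (harmonic, 1 atm), above the separated molecules. The blind forecast of 33.0 kcal/mol for the barrier in free energy (harmonic, 1 atm) above the separated molecules at ωB97M-V/def2-TZVP//B3LYP-D3(BJ)/def2-SVP in the gas phase came out 13.2 kcal/mol too low. The transition state computed for this step is the exo one.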